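`N#C[C:1]1=[C:3](c2ccc(Br)cc2)[O:6][C:9](=[O:8])[C:5]1=[O:4]`

What does exchanging the 4-bromophenyl group on C3 for a propyl group do to the barrier for loss of carbon monoxide from this ring?

The 4-bromophenyl member is `N#C[C:1]1=[C:3](c2ccc(Br)cc2)[O:6][C:9](=[O:8])[C:5]1=[O:4]` and the propyl member is `CCC[C:3]1=[C:1](C#N)[C:5](=[O:4])[C:9](=[O:8])[O:6]1`. Both are five-membered rings built from C1, C3, O6, C9 and C5. C1 carries the cyano group, C5 carries O4, C9 carries O8, and C3 carries the group that varies. C3 is double-bonded to C1 and single-bonded to O6. The reaction as drawn is `N#C[C:1]1=[C:3](c2ccc(Br)cc2)[O:6][C:9](=[O:8])[C:5]1=[O:4]>>N#C[C:1]([C:3](c1ccc(Br)cc1)=[O:6])=[C:5]=[O:4].[C-:9]#[O+:8]`. O6-C9 and C9-C5 break, C9 leaves with O8 as carbon monoxide, and the open chain that remains has a ketene at C5 and a ketone at C3. O6-C3 rises to a double bond, C1-C3 drops to a single bond, C5-C1 rises to a double bond and C9-O8 rises to a triple bond. The varied group stands on C3, which keeps all its neighbours and lies next to O6, one end of a breaking bond.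

The forecaster reasoned that the 4-bromophenyl ring would begin to conjugate with the forming ketone at C3 in the transition state. It expected the propyl chain to offer no such conjugation to that ketone. The forecaster judged that the ring would stabilize the transition state slightly more than the reactant. It concluded that the 4-bromophenyl member would have the lower barrier, and it guessed a size for the gap.

Energies are given in electronic energy at ωB97M-V/def2-TZVP//B3LYP-D3(BJ)/def2-SVP in the gas phase, unless something else is named, and a barrier is counted from the reactant at its lowest located minimum. On the direction of the effect, the blind forecast that the 4-bromophenyl member would have the lower barrier does not hold: the barrier in electronic energy above the reactant at its lowest located minimum at ωB97M-V/def2-TZVP//B3LYP-D3(BJ)/def2-SVP in the gas phase for the propyl member, 27.0 kcal/mol, is lower than that for the 4-bromophenyl member, 29.1 kcal/mol. The blind forecast of 1.5 kcal/mol for the gap by which the 4-bromophenyl member would lie below the other, both barriers taken in electronic energy above the reactant at its lowest located minimum at ωB97M-V/def2-TZVP//B3LYP-D3(BJ)/def2-SVP in the gas phase, came out 3.6 kcal/mol too large. In the calculation, the barrier in electronic energy above the reactant at its lowest located minimum at ωB97M-V/def2-TZVP//B3LYP-D3(BJ)/def2-SVP in the gas phase of the 4-bromophenyl member lies 2.1 kcal/mol above that of the propyl member.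

The transition states come next. By bond order is meant the Wiberg bond order in the IAO basis, at B3LYP-D3(BJ)/def2-SVP. The bond to ask about is O6-C9, whose O6 stands beside C3, and then C9-C5. Set side by side, the two members are about the same in the O6-C9 distance, the C9-C5 distance, the mean share of their change in bond order that the two breaking bonds have made and the synchronicity, all at the transition state. The transition state is late in both members. For where the step ends, the reaction energy in electronic energy between the separate, relaxed molecules of the two sides at ωB97M-V/def2-TZVP//B3LYP-D3(BJ)/def2-SVP in the gas phase for the 4-bromophenyl member, 17.0 kcal/mol, is higher than that for the propyl member, 15.4 kcal/mol. The last comparison sets the two barriers side by side once more: the barrier in electronic energy above the reactant at its lowest located minimum at B3LYP-D3(BJ)/def2-SVP in the gas phase for the 4-bromophenyl member, 32.6 kcal/mol, is higher than that for the propyl member, 28.5 kcal/mol.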